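`N#CC[N:6]=[N+:5]=[N-:9].Fc1c(F)c(F)c([C:4]#[CH:8])c(F)c1F`

We begin with the ring of five reacting atoms at the saddle point, N6, N5, N9, C4 and C8, and for that we write the step on the board: `N#CC[N:6]=[N+:5]=[N-:9].Fc1c(F)c(F)c([C:4]#[CH:8])c(F)c1F>>N#CC[n:6]1[n:5][n:9][c:4](-c2c(F)c(F)c(F)c(F)c2F)[cH:8]1`. The step drawn here, read from left to right, is a 1,3-dipolar cycloaddition of an azide to an alkyne.

Let us read the structures. The azide is a chain of three nitrogens, N6, N5 and N9, and N6 carries the methylene that bears the cyano group. In the alkyne, C8 is the terminal carbon with its hydrogen, and C4 carries the pentafluorophenyl ring. Two new bonds, N6-C8 and N9-C4, close a five-membered ring in the product. We locate the saddle point and the minima on both sides at B3LYP-D3(BJ)/def2-SVP, and every other level on our board is a single point on those geometries.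

Three questions stand open. How high is the barrier at the geometry's own level? What does each other level give for it? And how far does each of those numbers stand from the first?

For the energies, the level is B3LYP-D3(BJ)/def2-SVP in the gas phase, the energies are given in electronic energy and a barrier is counted from the separated molecules, unless something else is named. We start the board with a 13.9 kcal/mol barrier at B3LYP-D3(BJ)/def2-SVP in the gas phase, in electronic energy, above the separated molecules. We change the basis set first and keep the functional. That single point gives a 17.6 kcal/mol barrier at B3LYP-D3(BJ)/def2-TZVP//B3LYP-D3(BJ)/def2-SVP in the gas phase, in electronic energy, above the separated molecules. Four further levels share that basis set, each with a functional of its own. The first of them gives a 17.0 kcal/mol barrier at PBE0-D3(BJ)/def2-TZVP//B3LYP-D3(BJ)/def2-SVP in the gas phase, in electronic energy, above the separated molecules. Then we write down a 22.0 kcal/mol barrier at M06-2X/def2-TZVP//B3LYP-D3(BJ)/def2-SVP in the gas phase, in electronic energy, above the separated molecules. Beside it goes a 21.8 kcal/mol barrier at ωB97X-D/def2-TZVP//B3LYP-D3(BJ)/def2-SVP in the gas phase, in electronic energy, above the separated molecules. The last line for the barrier is a 19.3 kcal/mol barrier at ωB97M-V/def2-TZVP//B3LYP-D3(BJ)/def2-SVP in the gas phase, in electronic energy, above the separated molecules.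

Now the far end of the step, taken through the levels in the same order. The list opens with a reaction energy of -73.6 kcal/mol at B3LYP-D3(BJ)/def2-SVP in the gas phase, in electronic energy, between the separate, relaxed molecules of the two sides. Below it stands a reaction energy of -65.0 kcal/mol at B3LYP-D3(BJ)/def2-TZVP//B3LYP-D3(BJ)/def2-SVP in the gas phase, in electronic energy, between the separate, relaxed molecules of the two sides. Then we have a reaction energy of -76.0 kcal/mol at PBE0-D3(BJ)/def2-TZVP//B3LYP-D3(BJ)/def2-SVP in the gas phase, in electronic energy, between the separate, relaxed molecules of the two sides. The calculation continues with a reaction energy of -69.8 kcal/mol at M06-2X/def2-TZVP//B3LYP-D3(BJ)/def2-SVP in the gas phase, in electronic energy, between the separate, relaxed molecules of the two sides. Next comes a reaction energy of -71.4 kcal/mol at ωB97X-D/def2-TZVP//B3LYP-D3(BJ)/def2-SVP in the gas phase, in electronic energy, between the separate, relaxed molecules of the two sides. The list closes with a reaction energy of -73.1 kcal/mol at ωB97M-V/def2-TZVP//B3LYP-D3(BJ)/def2-SVP in the gas phase, in electronic energy, between the separate, relaxed molecules of the two sides.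

That leaves the third question, and we set each barrier against the geometry's own level, keeping our order. For the change of basis set, in electronic energy in the gas phase, the change from B3LYP-D3(BJ)/def2-SVP to B3LYP-D3(BJ)/def2-TZVP//B3LYP-D3(BJ)/def2-SVP raises the barrier, counted from the separated molecules, by 3.7 kcal/mol. Taking the next level, in electronic energy in the gas phase, the change from B3LYP-D3(BJ)/def2-SVP to PBE0-D3(BJ)/def2-TZVP//B3LYP-D3(BJ)/def2-SVP raises the barrier, counted from the separated molecules, by 3.1 kcal/mol. For the level after that, in electronic energy in the gas phase, the change from B3LYP-D3(BJ)/def2-SVP to M06-2X/def2-TZVP//B3LYP-D3(BJ)/def2-SVP raises the barrier, counted from the separated molecules, by 8.1 kcal/mol. On the following line, in electronic energy in the gas phase, the change from B3LYP-D3(BJ)/def2-SVP to ωB97X-D/def2-TZVP//B3LYP-D3(BJ)/def2-SVP raises the barrier, counted from the separated molecules, by 7.9 kcal/mol. Finally, in electronic energy in the gas phase, the change from B3LYP-D3(BJ)/def2-SVP to ωB97M-V/def2-TZVP//B3LYP-D3(BJ)/def2-SVP raises the barrier, counted from the separated molecules, by 5.4 kcal/mol.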